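`[CH:1]#[N+:2][NH-:9].CC(=O)N(C)[CH:5]=[CH2:3]`

The ring of atoms in which the bonds change has five members, C1, N2 and N9 from one molecule and C3 and C5 from the other: `[CH:1]#[N+:2][NH-:9].CC(=O)N(C)[CH:5]=[CH2:3]>>CC(=O)N(C)[C@H:5]1[NH:9][N:2]=[CH:1][CH2:3]1`. As drawn, from left to right, this step is a 1,3-dipolar cycloaddition of a nitrile imine to an alkene. The nitrile imine, `[CH:1]#[N+:2][NH-:9]`, is an open chain of three heavy atoms. C1 at one end carries a single hydrogen and is triple-bonded to N2, which bears a formal positive charge; N9 at the other end carries a single hydrogen and bears a formal negative charge. The alkene, `[CH2:3]=[CH:5]N(C)C(C)=O`, has its double bond between C3 and C5. C3 is a bare methylene end. C5 carries one hydrogen and the nitrogen of an amide, and that nitrogen bears a methyl group and an acetyl group. The product, `CC(=O)N(C)[C@@H:5]1[CH2:3][CH:1]=[N:2][NH:9]1`, is one molecule with a five-membered ring, and it carries no formal charges. Two bonds are new on the product side: C1-C3 forms between the carbon end of the chain and the methylene end of the alkene, and N9-C5 closes the ring between the nitrogen end of the chain and the amide-bearing carbon. C1-N2 drops to a double bond and C3-C5 drops to a single bond; no drawn bond is gone outright. C5 becomes a stereocentre in the product, drawn as a single enantiomer. Throughout this class two molecules become one; a reaction energy here is the product side's energy less the reactant side's, taken between the separate, relaxed molecules of the two sides; everything here is at B3LYP-D3(BJ)/def2-SVP in the gas phase, the geometries and harmonic frequencies too. This step has an electronic reaction energy of -60.0 kcal/mol; with zero-point energy it stands at -54.2 kcal/mol: a correction of +5.8 kcal/mol. Every vibration keeps some energy even at absolute zero, its zero-point energy; two molecules end as one, so free motion has turned into further vibrations, and the product side holds more zero-point energy. Taking every class together, over 22,029 computed steps in which two molecules become one, none larger than 28 non-hydrogen atoms, +4.5 kcal/mol is the median correction, and from +3.4 kcal/mol to +5.6 kcal/mol lie four in five; so a step of no known class is estimated by its electronic reaction energy plus 4.5 kcal/mol, with 1.1 kcal/mol as the margin. That count is mostly of cycloadditions, though, and a whole class of any kind can lie outside its margin. Among 324 counted steps of this class the median correction is +5.7 kcal/mol; +4.5 kcal/mol to +6.3 kcal/mol holds four in five; this step's own correction lies inside that range. The class's rule gives a further step's reaction energy with zero-point energy as its electronic reaction energy plus 5.7 kcal/mol, give or take 1.2 kcal/mol, as far as that range reaches from the median; both margins are on the correction between the two kinds of energy, neither on the level's own error. Here the rule by the count of molecules yields -55.5 kcal/mol and the calculation -54.2 kcal/mol: a gap of 1.3 kcal/mol, outside that rule's margin of 1.1 kcal/mol. The class's rule on this step: -60.0 kcal/mol plus 5.7 kcal/mol gives -54.3 kcal/mol, 0.1 kcal/mol from the computed -54.2 kcal/mol, inside the class's margin of 1.2 kcal/mol; of the two the class's rule lands nearer.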